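How far does the barrier of this step depend on the kind of calculation, and what should I allow for on a next step of the same kind?

Let us take it patiently, from the drawing, `O=[CH:5]/[CH:4]=N\[C:3](O)=[O:1]>>O=[CH:5][O:1][C:3]1(O)N=[CH:4]1`: a formyl group sits on C4, the imine carbon, and a carboxyl group, made up of C3, O1 and a hydroxyl group, sits on the imine nitrogen. The class of this step gathers steps that start from one molecule, drawn from two public data sets and recomputed alike, in each of which, as here, a carbon-carbon bond forms, a carbon-oxygen bond forms, a carbon-carbon bond breaks and a carbon-oxygen double bond becomes a single bond. Membership goes by the changing bonds and by which of them share an atom, not by what else the molecule bears; the largest member has 10 non-hydrogen atoms.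

In the reactant, C5 is the aldehyde carbon, bearing its hydrogen and its doubly bonded oxygen. C4 bears one hydrogen and a double bond to the nitrogen. C3 bears the hydroxyl group and the doubly bonded O1, and its single bond to the nitrogen is the only link between the carboxyl group and the rest of the molecule. In this step C3-C4 forms, C5-O1 forms, C5-C4 breaks and C3-O1 drops to a single bond. At the saddle point C3, C4, C5 and O1 form a ring of four atoms.

The product holds a new three-membered ring of C3, C4 and the nitrogen. C3 now bears the hydroxyl group and O1, and O1 carries C5 as a formate group.

Electronic energies in the gas phase, barriers from the minimum at the reactant end of the path; both levels on geometries from B3LYP-D3(BJ)/def2-SVP. -0.1 kcal/mol: by so much this step's barrier moves from M06-2X/def2-TZVP, 75.0 kcal/mol, to ωB97M-V/def2-TZVP, 74.9 kcal/mol. Among the 119 steps of its class computed alike the median move is +0.6 kcal/mol; between -1.3 kcal/mol and +2.0 kcal/mol lie eight of ten: this step lies inside that span. The class moves by +0.6 kcal/mol in the median, by less than its allowance; on a single step the median may help or not; for a next step computed alike expect the barrier at ωB97M-V/def2-TZVP within 1.9 kcal/mol of its barrier at M06-2X/def2-TZVP plus the class's median: of the steps counted, eight of ten or more bear that out. With nothing added this step's barriers at M06-2X/def2-TZVP and at ωB97M-V/def2-TZVP lie 0.1 kcal/mol apart; once the median is added the distance is 0.7 kcal/mol (the sum: 75.6 kcal/mol): within the allowance; on this step the median added makes the miss larger, not smaller. This step belongs to the 119 steps counted.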